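On seeing `C/[N+:2]([CH2-:6])=[CH:5]\C.CS[C:3]#[C:4]C>>CS[C:3]1=[C:4](C)[C@@H:5](C)[N:2](C)[CH2:6]1`, the forecaster pictured a negative charge shared by the two carbon ends C5 and C6 beside the positive nitrogen N2. As drawn, from left to right, this step is a 1,3-dipolar cycloaddition of an azomethine ylide to an alkyne. Partner A is `[CH2-:6]/[N+:2](C)=[CH:5]/C`, which bears N2, C5 and C6, and partner B is `C[C:4]#[C:3]SC`, which bears C3 and C4. In partner A, N2 carries a methyl group and is joined to C5 and C6; C5 bears a methyl group, and C6 is a bare methylene end. In partner B, C3 bears the methylthio group and C4 bears a methyl group. C5-C4 and C6-C3 are the two bonds that form, and they close a five-membered ring. C5-N2 drops to a single bond in the product, and the triple bond C4-C3 of partner B becomes the double bond of the ring.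

The forecaster reasoned that partner A would be a reactive, electron-rich dipole with a high-lying filled orbital. It judged partner B to be only weakly activated, since the methylthio group should donate lone-pair density into the triple bond. The forecaster assumed that neither partner carried a strong acceptor. It expected a barrier above that of a strongly activated alkyne, and it reasoned that the reactivity of the ylide would still keep the climb in check. The two forming bonds were expected to differ in length at the saddle point. The forecaster thought C6 the more open and more nucleophilic end, and it expected that end to pair with C3. The methyl groups on C5 and C4 should slow that contact, so C5-C4 should trail. The forecaster concluded that C6-C3 would be the shorter of the two, and that C5-C4 would be the longer. Turning a pi bond of the alkyne and the delocalized ylide into two sigma bonds should make the step strongly exothermic. The forecaster inferred that the transition state would therefore come early on the path, with both forming bonds still long.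

For the energetics, what follows is electronic energy at ωB97M-V/def2-TZVP on geometries from B3LYP-D3(BJ)/def2-SVP in the gas phase, with each barrier counted from the separated molecules, wherever nothing else is named. Between the two ends of the step, the calculation yields a reaction energy that comes to -91.9 kcal/mol between the separate, relaxed molecules of the two sides, in electronic energy at ωB97M-V/def2-TZVP//B3LYP-D3(BJ)/def2-SVP in the gas phase. How high is the barrier? The saddle point stands at a barrier of 2.0 kcal/mol above the complex of the two partners, in electronic energy at ωB97M-V/def2-TZVP//B3LYP-D3(BJ)/def2-SVP in the gas phase. The same saddle point has a barrier of -3.2 kcal/mol above the separated molecules, in electronic energy at ωB97M-V/def2-TZVP//B3LYP-D3(BJ)/def2-SVP in the gas phase. The blind forecast of 14.0 kcal/mol for the barrier in electronic energy above the separated molecules at ωB97M-V/def2-TZVP//B3LYP-D3(BJ)/def2-SVP in the gas phase lies 17.2 kcal/mol over the calculated value. The separated molecules first bind to a complex that lies 5.2 kcal/mol below them; the saddle point lies above that complex and below the separated molecules: hence the minus sign.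

How do the frontier orbitals of the two partners line up? Partner A has the HOMO of partner A at -3.9 eV at B3LYP-D3(BJ)/def2-SVP and the LUMO of partner A at 0.1 eV at B3LYP-D3(BJ)/def2-SVP. Partner B has the HOMO of partner B at -5.8 eV at B3LYP-D3(BJ)/def2-SVP and the LUMO of partner B at 0.2 eV at B3LYP-D3(BJ)/def2-SVP. The gap from the HOMO of partner B to the LUMO of partner A at B3LYP-D3(BJ)/def2-SVP, 5.9 eV, is larger than the gap from the HOMO of partner A to the LUMO of partner B at B3LYP-D3(BJ)/def2-SVP, 4.1 eV. For what moves between the partners, the charges are IAO charges and the bond orders are of Wiberg's kind, in the IAO basis, at B3LYP-D3(BJ)/def2-SVP. In the calculation, partner A has given up 0.16 e of charge at the transition state, and partner B has taken up 0.16 e of charge at the transition state.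

What does it cost to bring the two molecules into the shape of the saddle point? The electronic distortion energy of partner A at B3LYP-D3(BJ)/def2-SVP in the gas phase, 2.9 kcal/mol, is smaller than that of partner B, 5.2 kcal/mol. Set against this cost stands an electronic interaction energy of -13.7 kcal/mol between the two distorted partners at the transition state at B3LYP-D3(BJ)/def2-SVP in the gas phase.

Where do the forming bonds stand at the saddle point? This structure has a single imaginary frequency of 183i cm-1. Of the stretching of the two forming bonds in the imaginary mode, C5-C4 makes up 54%. The optimised geometry has C5-C4 at 2.58 Å at the transition state. The forecast of 2.40 Å for C5-C4 is 0.18 Å shorter than the calculated value. The other forming bond measures C6-C3 at 2.59 Å. The forecast of 2.20 Å for C6-C3 is 0.39 Å shorter than the calculated value. The ring of the product has C5-C4 at 1.53 Å at the product end of the path and C6-C3 at 1.52 Å.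

How far have the electrons moved into the new bonds? The saddle point carries a bond order of 0.16 for C5-C4 at the transition state and a bond order of 0.15 for C6-C3. The bonds of the old framework show a bond order of 2.54 for C4-C3, a bond order of 1.35 for C5-N2 and a bond order of 1.34 for C6-N2. C5-C4 has covered 15% of the way to its product bond order, and C6-C3 has covered 13% of the way to its product bond order. The two forming bonds have made 14% of their change in bond order on average. As to the place of the saddle point on the path, the blind forecast that the transition state would be early holds: the saddle point is early.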